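Start with the drawings. The dipole is `CC(=O)/[CH:9]=[N+:3](/C)[O-:8]`: C9 carries an acetyl group and a hydrogen, N3 carries a methyl group, and O8 is the negatively charged end. The alkene is `CC(=O)N[C:1](C)=[CH2:5]` in one member and `CO[C:1](C)=[CH2:5]` in the other. In both alkenes C5 is a bare methylene end, while C1 bears a methyl group plus the group that varies, acetamido or methoxy. That group sits directly on C1, an atom that gains a bond. It is the one change in the pair.

The acetamido reaction as drawn is `CC(=O)/[CH:9]=[N+:3](/C)[O-:8].CC(=O)N[C:1](C)=[CH2:5]>>CC(=O)N[C@:1]1(C)[O:8][N:3](C)[C@@H:9](C(C)=O)[CH2:5]1`. C9-C5 forms and O8-C1 forms, closing a ring of five atoms. C9-N3 and C5-C1 drop to single bonds.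

The forecaster reasoned that the step would hinge on how well the alkene passes electron density from C5 into C9. It expected the methoxy oxygen to offer its lone pair fully to the double bond. It thought the acetamido nitrogen would share its lone pair with the adjoining carbonyl and push less. The forecaster argued that the acetamido group would also cost something through its size on C1. The forecaster pictured the amide hydrogen holding on to O8 or the acetyl oxygen in the complex, and it thought that this hold would be partly lost once O8 bonds to C1. The forecaster concluded that the methoxy member would have the lower barrier, and it guessed a size for the gap.

Energies are given in electronic energy at ωB97M-V/def2-TZVP//B3LYP-D3(BJ)/def2-SVP in the gas phase and a barrier is counted from the complex of the two partners, unless something else is named. On the order of the two: the blind forecast that the methoxy member would have the lower barrier holds: the barrier in electronic energy above the complex of the two partners at ωB97M-V/def2-TZVP//B3LYP-D3(BJ)/def2-SVP in the gas phase for the methoxy member, 17.0 kcal/mol, is lower than that for the acetamido member, 23.5 kcal/mol. The blind forecast of 2.0 kcal/mol for the gap by which the methoxy member would lie below the other, both barriers taken in electronic energy above the complex of the two partners at ωB97M-V/def2-TZVP//B3LYP-D3(BJ)/def2-SVP in the gas phase, came out 4.5 kcal/mol too small. Side by side, the barrier in electronic energy above the complex of the two partners at ωB97M-V/def2-TZVP//B3LYP-D3(BJ)/def2-SVP in the gas phase of the acetamido member lies 6.5 kcal/mol above that of the methoxy member.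

Now the transition states. The acetamido member's is exo, with the carbonyl of the acetyl group on C9 s-trans to the C9-N3 bond; the methoxy member's is exo, with that carbonyl also s-trans. Endo and exo go by the alkene's methyl group here, and not by its amide or ether group. Bond orders are Wiberg bond orders in the IAO basis, at B3LYP-D3(BJ)/def2-SVP. The varied group stands on C1. The bonds to ask about are O8-C1 and then C9-C5. The two members are about the same in the mean share of their change in bond order that the two forming bonds have made, the share of its change in bond order that C9-C5 has made and the share of its change in bond order that O8-C1 has made, all at the transition state. On how evenly the bonds change, the synchronicity at the transition state of the acetamido member, 0.79, is smaller than that at the transition state of the methoxy member, 0.85. As for position along the path, the transition state is early in both members.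

The path ends at the product ring, `CC(=O)N[C@@]1(C)C[C@H](C(C)=O)N(C)O1` for acetamido and `CO[C@]1(C)C[C@@H](C(C)=O)N(C)O1` for methoxy. The reaction energy in electronic energy between the minima at the two ends of the path at ωB97M-V/def2-TZVP//B3LYP-D3(BJ)/def2-SVP in the gas phase for the acetamido member, -23.4 kcal/mol, is higher than that for the methoxy member, -34.0 kcal/mol.

One more pair of barriers: the geometry step itself gives a barrier of 21.2 kcal/mol in electronic energy above the complex of the two partners at B3LYP-D3(BJ)/def2-SVP in the gas phase for the acetamido member. Beside it stands a barrier of 14.6 kcal/mol in electronic energy above the complex of the two partners at B3LYP-D3(BJ)/def2-SVP in the gas phase for the methoxy member.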